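`C[Si](C)(C)O[CH2:5][C:8][Cl:2]`

H5-C8 has to be made and H5-C5 has to be broken, and the labels in `C[Si](C)(C)O[CH2:5][C:8][Cl:2]>>C[Si](C)(C)O/[CH:5]=[CH:8]/[Cl:2]` show you both. The step drawn here, read from left to right, is a 1,2-shift of hydrogen in a singlet carbene. What do you see on the left? Begin at the silicon atom: three methyl groups sit on it, and its fourth bond goes to an oxygen. From that oxygen the chain runs to C5, on to C8, and ends at the chlorine Cl2. What does C5 carry? Four neighbours: the oxygen, C8, the hydrogen here named H5 and a second hydrogen left unnamed. And C8? Two neighbours as drawn, C5 and Cl2. That is the carbene carbon, and on the left it bears no hydrogen at all. Which hydrogen has to shift? H5, from C5 to the adjacent atom C8, while the unnamed hydrogen stays on C5. No charge is drawn on any atom, and neither side has a ring. What stays as it is in the drawing? The silicon with its three methyl groups, the bond from silicon to oxygen, and the bond from that oxygen to C5 look the same on both sides. Now the right-hand side, `C[Si](C)(C)O/[CH:5]=[CH:8]/[Cl:2]`. C5-C8 rises to a double bond; C5 now bears the oxygen and the unnamed hydrogen, and C8 now bears the former H5 and Cl2, with the oxygen and Cl2 drawn trans across the new double bond. On geometries from B3LYP-D3(BJ)/def2-SVP throughout: electronic energies in the gas phase, with barriers from the reactant at its lowest located minimum. This step's barrier reads 4.0 kcal/mol at B3LYP-D3(BJ)/def2-SVP and 5.6 kcal/mol at B3LYP-D3(BJ)/def2-TZVP, a move by +1.6 kcal/mol. That move has a median of +1.0 kcal/mol in its class (117 steps computed alike) and runs from +0.3 kcal/mol to +1.8 kcal/mol in eight of ten: this step lies inside that span. Add the class's median to a barrier at B3LYP-D3(BJ)/def2-SVP: in eight of ten or more of these steps the sum lay within 0.8 kcal/mol of the barrier at B3LYP-D3(BJ)/def2-TZVP; on a next step of the class allow for as much. On this step itself 4.0 kcal/mol with the median added gives 5.0 kcal/mol, 0.6 kcal/mol from the 5.6 kcal/mol at B3LYP-D3(BJ)/def2-TZVP: within that allowance; with nothing added the two barriers lie 1.6 kcal/mol apart; this step is itself among the 117 steps counted.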